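Look at what sits on the reacting atoms in `C[CH2:6][C@@H:8](N)[C:1](N)=O>>C/[CH:6]=[CH:8]\N.N[CH:1]=O`: C8 bears an amino group and one hydrogen, C1 is the carbonyl carbon of a primary amide, and C6 is a methylene carbon with a methyl group on it. In this step, as in every member of its class, a carbon-hydrogen bond forms, a carbon-carbon bond breaks, a carbon-hydrogen bond breaks and a carbon-carbon single bond becomes a double bond; the members are steps that start from one molecule, all from two public data sets and recomputed here. Of a structure only the changing bonds, and which of them have an atom in common, decide on membership; 10 non-hydrogen atoms is the largest member's size. What is the starting molecule? You have a single alpha-amino amide, `C[CH2:6][C@@H:8](N)[C:1](N)=O`, a chain of four carbons with C8 drawn as a stereocentre between C6 and C1. Which hydrogen moves? It is H6, one of the two on C6: C6-H6 breaks and C1-H6 forms. C8-C1 also breaks, and that parts the amide carbon from the chain, with its oxygen and its nitrogen. C8-C6 rises to a double bond. At the saddle point C1, H6, C6 and C8 form a ring of four atoms. What comes out? Two molecules: the enamine `C/[CH:6]=[CH:8]\N`, with the methyl group on C6 and the amino group on C8 drawn on the same side, each of these carbons now bearing one hydrogen, and formamide `N[CH:1]=O`, where C1 bears the former H6 in place of C8. Both barriers are electronic energies in the gas phase, counted from the minimum at the reactant end of the path, on geometries from B3LYP-D3(BJ)/def2-SVP. 97.1 kcal/mol at B3LYP/def2-SVP, 96.8 kcal/mol at B3LYP-D3(BJ)/def2-SVP: this step's barrier moves by -0.3 kcal/mol between the two. For that change the class's median is -0.2 kcal/mol over 309 steps computed alike; eight of ten lie between -0.6 kcal/mol and +0.3 kcal/mol; this step lies inside that span. In the median the class hardly moves, by -0.2 kcal/mol: what matters is the allowance; what carries over to a next step computed alike is the barrier at B3LYP/def2-SVP plus the class's median, with an allowance of 0.5 kcal/mol, as an estimate of the barrier at B3LYP-D3(BJ)/def2-SVP: eight of ten or more of the counted steps lay inside. Left as it stands, this step's 97.1 kcal/mol at B3LYP/def2-SVP lies 0.3 kcal/mol from its barrier at B3LYP-D3(BJ)/def2-SVP; once the median is added the distance is 0.1 kcal/mol (the sum: 96.9 kcal/mol): within the allowance. The 309 steps counted include this step.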